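I start with what is drawn. One molecule is `O=[C:2]=[CH:6]Br`. Its carbon C2 carries the carbonyl oxygen and is doubly bonded to C6. C6 carries the bromine and one hydrogen. The other molecule is `C1C[CH:9]=[CH:4]O1`, a five-membered ring with one oxygen. C4 sits next to that ring oxygen. C9 is joined to C4 by the double bond and has a methylene group on its other side.

Four carbons can close a four-membered ring in two ways. That is the fork. On path 2, C6-C9 forms and C2-C4 forms, giving `O=[C:2]1[C@H:6](Br)[C@H:9]2CCO[C@@H:4]12`. On path 1, C6-C4 forms and C2-C9 forms, giving `O=[C:2]1[C@H:9]2CCO[C@H:4]2[C@H:6]1Br`. On both paths C6-C2 drops to a single bond, and so does the bond between C4 and C9. The question is which carbon of the ring meets C2.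

Before any number, the view from the structures alone. The forecaster reasoned that C2 would be the electron-poor carbon of its molecule. It reasoned that the ring oxygen would push electron density toward C9. The forecaster pictured the bond at C2 as the decisive one, with the bond at C6 expected to trail. On path 1 that bond would join C2 to C9, and the positive charge would then sit on C4 beside the oxygen. On path 2 the forecaster thought that C2 would have to meet C4, and that the positive charge would land on C9 with no helping neighbour. The forecaster expected that path 1 would have the lower barrier, by a gap it judged usual for matched against mismatched polarity.

Now I need energies, and a convention: barriers are counted from the separated molecules; unless something else is named they are given in electronic energy, in the gas phase, at ωB97M-V/def2-TZVP//B3LYP-D3(BJ)/def2-SVP. On which path comes out below: the blind forecast that path 1 would have the lower barrier holds: the barrier in electronic energy above the separated molecules at ωB97M-V/def2-TZVP//B3LYP-D3(BJ)/def2-SVP in the gas phase on path 2, 23.9 kcal/mol, is higher than that on path 1, 6.4 kcal/mol. As for the size of the gap, the blind forecast of 6.0 kcal/mol for the gap by which path 1 would lie below the other, both barriers taken in electronic energy above the separated molecules at ωB97M-V/def2-TZVP//B3LYP-D3(BJ)/def2-SVP in the gas phase, came out 11.5 kcal/mol too small.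

I commit to the verdict of the computed barriers. Path 1 is favoured over path 2, of the paths computed, and the barrier in electronic energy above the separated molecules at ωB97M-V/def2-TZVP//B3LYP-D3(BJ)/def2-SVP in the gas phase of path 2 lies 17.5 kcal/mol above that of path 1.

Next I ask what sets the two transition states apart. One remark on terms: the bond orders are of Wiberg's kind, in the IAO basis and the charges are IAO charges, at B3LYP-D3(BJ)/def2-SVP.

Path 2 goes ahead, as the order of the members has it. In its optimised saddle point C2-C4 is further along than C6-C9 at the transition state of path 2. For the position, the transition state of path 2 is central. I note also that on average the two forming bonds stand at 47% of their change in bond order at the transition state of path 2.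

Then path 1. There C2-C9 is further along than C6-C4 at the transition state of path 1. For this one the transition state of path 1 is early, and on average the two forming bonds stand at 30% of their change in bond order at the transition state of path 1.

How evenly do the two new bonds move? Side by side, the synchronicity at the transition state of path 1, 0.28, is smaller than that at the transition state of path 2, 0.60.

Now the product side. In the calculation the reaction energy in electronic energy between the separate, relaxed molecules of the two sides at ωB97M-V/def2-TZVP//B3LYP-D3(BJ)/def2-SVP in the gas phase on path 1, -33.5 kcal/mol, is lower than that on path 2, -29.9 kcal/mol.

I turn to the atoms of the bromine-bearing molecule. For the carbonyl carbon, the charge on C2 at the transition state of path 1, 0.31 e, and that at the transition state of path 2, 0.31 e, are about the same. For its neighbour, the charge on C6 at the transition state of path 1, -0.41 e, is more negative than that at the transition state of path 2, -0.33 e.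

The ring carbons come next. Path 1 shows a charge of -0.19 e on C9 at the transition state of path 1 and a charge of 0.18 e on C4. Path 2 shows a charge of -0.07 e on C9 at the transition state of path 2 and a charge of 0.05 e on C4.

One check remains, at the level of the geometries themselves: the barrier in electronic energy above the separated molecules at B3LYP-D3(BJ)/def2-SVP in the gas phase on path 2, 18.2 kcal/mol, is higher than that on path 1, 1.2 kcal/mol.

Does the charge on C6 go along with the barrier here?

In this pair the lower barrier in electronic energy above the separated molecules at ωB97M-V/def2-TZVP//B3LYP-D3(BJ)/def2-SVP in the gas phase goes with the more negative charge on C6 at the transition state.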